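In `COC(=O)[C:7]1=[C:1]([N+](=O)[O-])[C@H:3]2O[C@@H:2]1[CH:4]=[CH:6]2>>COC(=O)[c:7]1[c:1]([N+](=O)[O-])[cH:3]o[cH:2]1.[CH:6]#[CH:4]` the bonds at issue are C3-C6 and C2-C4, and both of them break. As drawn, from left to right, this step is a retro-Diels-Alder loss of an alkyne from a 7-oxanorbornadiene to a furan.

The reactant `COC(=O)[C:7]1=[C:1]([N+](=O)[O-])[C@@H:3]2[CH:6]=[CH:4][C@H:2]1O2` is bicyclic. C2 and C3 are its two bridgeheads, and each carries one hydrogen. Three links run between them: the oxygen alone, the pair C4 and C6, and the pair C7 and C1. Read along the carbons, C3, C1, C7, C2, C4 and C6 make a six-membered ring. The oxygen closes one five-membered ring with C2, C7, C1 and C3, and a second with C2, C4, C6 and C3. The reactant has two carbon-carbon double bonds, C1-C7 and C4-C6.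

These two double bonds carry very different loads as drawn. C4 and C6 each bear one hydrogen and no other group. C1 bears the nitro group, bonded through its nitrogen and drawn with a positive nitrogen and a negative oxygen. C7 bears the methyl ester group, bonded through its carbonyl carbon. The two groups therefore stand on neighbouring carbons of one double bond. C3 is the bridgehead next to the nitro-bearing C1, and C2 is the bridgehead next to the ester-bearing C7. Each of the two breaking bonds joins one of these bridgeheads to a carbon of the unsubstituted link: C3 to C6, and C2 to C4.

No bond forms between atoms that were apart in the reactant, and one molecule becomes two. With C3-C6 and C2-C4 broken, the C4 and C6 pair leaves as the alkyne `[CH:6]#[CH:4]`, and C4-C6 rises to a triple bond. The rest of the skeleton is the furan `COC(=O)[c:7]1[cH:2]o[cH:3][c:1]1[N+](=O)[O-]`, the five-membered ring of the oxygen, C2, C7, C1 and C3. Written with localised bonds, that ring has C3-C1 rising to a double bond and C7-C2 rising to a double bond, while C1-C7 drops to a single bond. The nitro group stays on C1 and the ester group stays on C7. C3 and C2, each still with its hydrogen, are the two ring carbons bonded to the oxygen.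

Counted from the minimum at the reactant end of the path, the energies are electronic, at B3LYP-D3(BJ)/def2-SVP in the gas phase; how far a bond has come is measured by the share made of its change in Wiberg bond order from end to end of the path. The step has a barrier of 36.4 kcal/mol and a reaction energy of +9.8 kcal/mol. The saddle point has C3-C6 at 2.10 Å (bond order 0.41) and C2-C4 at 2.19 Å (bond order 0.36). At the saddle point the two breaking bonds have come 60% of their way on the mean; its class, 90 steps computed alike, has a median of 60%, with eight of ten from 59% to 62%: this step lies at that median. Halved at the median of their reaction energies, +11.2 kcal/mol, these steps show a median of 60% at the saddle points of the less uphill half and of 61% in the other half: within a point of each other: in this class the two halves do not part; this step is of the less uphill half. Three classes, computed alike and ordered by their median reaction energies, each with that median and, behind it, the median of how far the bonds have come at its saddle points: an epoxidation of an alkene by a peracid (the Prilezhaev reaction), 120 steps: -52.6 kcal/mol, 28%; a 1,3-dipolar cycloaddition of an azimine to an alkene, 45 steps: -26.9 kcal/mol, 39%; this step's class, 90 steps: +11.2 kcal/mol, 60%. On a next step of this step's class allow for 2 points to either side of the class's median: eight of ten or more of its steps lie within that.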